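`O=[N+]([O-])/[CH:9]=[CH:6]/[CH:2]=[CH2:3].C/[N:1]=[CH:4]/C1CC1`

Both reactions start from the same imine, `C/[N:1]=[CH:4]/C1CC1`, with a methyl group on N1 and a cyclopropyl group on C4. In both, this imine meets a diene whose four carbons run in a chain: C3, C2, C6, C9. The nitro reaction as drawn is `O=[N+]([O-])/[CH:9]=[CH:6]/[CH:2]=[CH2:3].C/[N:1]=[CH:4]/C1CC1>>C[N:1]1[C@@H:9]([N+](=O)[O-])[CH:6]=[CH:2][CH2:3][C@H:4]1C1CC1`. C3-C4 forms and C9-N1 forms, and a ring of six atoms closes. Inside the chain, C2-C6 rises to a double bond, C3-C2 drops to a single bond and C6-C9 drops to a single bond. C4-N1 drops to a single bond as well.

What differs? One group, on C9. The nitro member uses `O=[N+]([O-])/[CH:9]=[CH:6]/[CH:2]=[CH2:3]`, with a nitro group on C9. The hydrogen member uses `[CH2:3]=[CH:2][CH:6]=[CH2:9]`, where a hydrogen takes that place. C9 gains a bond in the reaction, so the group stands directly on a reacting atom, at the end of the diene that meets N1. C3, the other end of the diene, meets C4 and is a methylene end in both members.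

Several questions are open. What happens to the barrier? How far has each new bond come at the transition state? What charge sits on the two ends of the diene there? And where does the step end?

Take the barrier. Unless something else is named, barriers are counted from the separated molecules and given in electronic energy, in the gas phase, at ωB97M-V/def2-TZVP//B3LYP-D3(BJ)/def2-SVP. Each member's transition state is the endo one; the exo paths are not compared here. In the calculation, from the hydrogen member to the nitro member the barrier in electronic energy above the separated molecules at ωB97M-V/def2-TZVP//B3LYP-D3(BJ)/def2-SVP in the gas phase goes down by 3.6 kcal/mol, from 28.2 kcal/mol to 24.6 kcal/mol.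

Now the transition states. By bond order is meant the Wiberg bond order in the IAO basis, by charge the IAO charge, at B3LYP-D3(BJ)/def2-SVP. The transition state is central in both members. The nitro group stands on C9. The bond to ask about next is C9-N1. How far has it come? The share of its change in bond order that C9-N1 has made at the transition state of the nitro member, 38%, is smaller than that at the transition state of the hydrogen member, 46%.

What of the new bond at the other end of the diene, C3-C4? The share of its change in bond order that C3-C4 has made at the transition state of the nitro member, 43%, is larger than that at the transition state of the hydrogen member, 36%.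

The ends of the diene come next, starting with the atom that bears the group. The charge on C9 at the transition state of the nitro member, -0.02 e, is more positive than that at the transition state of the hydrogen member, -0.18 e. At the methylene end, the charge on C3 at the transition state of the nitro member, -0.29 e, is more positive than that at the transition state of the hydrogen member, -0.32 e. And the two imine atoms that these ends meet? The two members are about the same in the charge on C4 and the charge on N1, all at the transition state.

Where does the step end? The hydrogen member closes to `C[N:1]1[CH2:9][CH:6]=[CH:2][CH2:3][C@@H:4]1C1CC1` and the nitro member to `C[N:1]1[C@H:4](C2CC2)[CH2:3][CH:2]=[CH:6][C@@H:9]1[N+](=O)[O-]`, the latter with its nitro group on the ring carbon next to N1. The reaction energy in electronic energy between the separate, relaxed molecules of the two sides at ωB97M-V/def2-TZVP//B3LYP-D3(BJ)/def2-SVP in the gas phase for the hydrogen member, -32.5 kcal/mol, is higher than that for the nitro member, -33.8 kcal/mol.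

The barriers appear once more in a second comparison, where the barrier in electronic energy above the separated molecules at B3LYP-D3(BJ)/def2-SVP in the gas phase for the nitro member, 17.8 kcal/mol, is lower than that for the hydrogen member, 22.3 kcal/mol.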